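Which groups sit on the reacting atoms of `COC[C@@H:6]1[O:3][O:2][O:8][CH2:5]1>>[O+:8]([O-:2])=[CH2:5].COC[CH:6]=[O:3]`? C6 carries one hydrogen and a methoxymethyl side chain and is a stereocentre as drawn; C5 is a methylene carbon with two hydrogens.

The step drawn here, read from left to right, is a cycloreversion of a primary ozonide to a carbonyl oxide and a carbonyl compound.

What is each molecule? The reactant `COC[C@H:6]1[CH2:5][O:8][O:2][O:3]1` is a five-membered ring of two carbons and three oxygens in a row. The carbonyl oxide `[CH2:5]=[O+:8][O-:2]` has a positive formal charge on O8 and a negative one on O2. The carbonyl compound `COC[CH:6]=[O:3]` is an aldehyde with C6 as its carbonyl carbon.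

Which bonds change? C5-C6 breaks, and O2-O3 breaks. C5-O8 rises to a double bond, and O3-C6 rises to a double bond. One fragment holds C5, O8 and O2; the other holds C6, O3 and the side chain.

Every structure stays as optimised in the gas phase; a solvent model changes the energy alone; every barrier here is an electronic energy at B3LYP-D3(BJ)/def2-SVP; every barrier is taken from the reactant at its lowest located minimum. In the gas phase this step's barrier is 16.6 kcal/mol; in a conductor-like polarizable continuum model of toluene it is 15.1 kcal/mol, and the shift is -1.5 kcal/mol. Across the 32 steps counted in this class, the same change of medium shifts the barrier by -1.6 kcal/mol in the median, and by -1.8 kcal/mol to -1.2 kcal/mol in eight of ten; this step belongs to those counted and lies within that span. Should a further step of the class come up, the barrier in the conductor-like model of toluene is estimated as the one in the gas phase less 1.6 kcal/mol; the margin on that is 0.4 kcal/mol, the span's greatest distance from the median; the margin speaks of the shift alone and leaves open whether the continuum model is right. On the present step 16.6 kcal/mol less 1.6 kcal/mol comes out at 15.0 kcal/mol, beside 15.1 kcal/mol computed in the conductor-like model of toluene; the gap, 0.1 kcal/mol, lies inside the margin; had nothing been taken off, 1.5 kcal/mol would lie between the two.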